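Notes to self on the nitrile oxide plus alkyne ring closure. The whole thing with labels: `CC(=O)[C:2]#[N+:6][O-:9].CC(C)[C:4]#[CH:1]>>CC(=O)[c:2]1[n:6][o:9][c:4](C(C)C)[cH:1]1`.

Start with what sits where. In `CC(=O)[C:2]#[N+:6][O-:9]` the reacting carbon C2 carries an acetyl group on one side and is triply bonded to N6 on the other; N6 has the formal positive charge, and O9 at the end of the chain has the formal negative one. In `CC(C)[C:4]#[CH:1]` the alkyne is terminal: C1 carries only a hydrogen, and C4 carries the isopropyl group. The product `CC(=O)[c:2]1[n:6][o:9][c:4](C(C)C)[cH:1]1` is a five-membered ring with O9 and N6 next to each other. The acetyl group is still on C2, the isopropyl group is still on C4, and C1 keeps its hydrogen.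

Bookkeeping of the bonds. C2-C1 forms, joining the acetyl-bearing carbon to the unsubstituted alkyne end. O9-C4 forms, joining the oxygen to the isopropyl-bearing end. The other three ring bonds, C2-N6, N6-O9 and C1-C4, already exist in the two reactants and stay in the ring. At the transition state the reacting atoms form a ring of five atoms.

Questions for the walk along the path. How many stages does it have? Where on it does the transition state lie, and how high is it? Do C2-C1 and O9-C4 change together or one after the other? How do the two new bonds stand at either end of the stretch?

Two conventions to fix now: by bond order is meant the Wiberg bond order in the IAO basis, and energies are given in electronic energy at B3LYP-D3(BJ)/def2-SVP in the gas phase, unless something else is named, and a barrier is counted from the complex of the two partners.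

On the number of stages, the path has a single stage.

Reactant end. The things to look at are the two gaps that have to close, carbon to carbon and oxygen to carbon, each with its bond order, and the energy there. In the calculation, 2% into the stretch of the path in which the bonds change, the electronic energy at B3LYP-D3(BJ)/def2-SVP in the gas phase stands at 8.6 kcal/mol above the complex of the two partners; C2-C1 is 2.38 Å long (bond order 0.10), O9-C4 is 2.90 Å long (0.05).

Next, the top of the path. Its location is settled by the computed profile: the transition state comes at 16% of the stretch of the path in which the bonds change. By the degree of bond change, judged by how far the bond changes have come, the transition state is early. The height at the level of the geometry is a barrier in electronic energy above the complex of the two partners at B3LYP-D3(BJ)/def2-SVP in the gas phase that comes to 10.9 kcal/mol. The second level, on the same geometries, yields a barrier in electronic energy above the complex of the two partners at ωB97M-V/def2-TZVP//B3LYP-D3(BJ)/def2-SVP in the gas phase that comes to 13.8 kcal/mol.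

Then the timing of the two closures. For the carbon-carbon closure, C2-C1 reaches half of its change at 32% of the stretch of the path in which the bonds change. For the oxygen-carbon closure, O9-C4 reaches half of its change at 64% of that stretch. As for the sequence, along the path O9-C4 lags behind C2-C1.

Product end. Look at the same two distances again, now as ring bonds of the heterocycle, and at where the energy stands. Close to the finish, 98% into the stretch of the path in which the bonds change, the electronic energy at B3LYP-D3(BJ)/def2-SVP in the gas phase stands at 66.8 kcal/mol below the complex of the two partners; C2-C1 is 1.45 Å long (bond order 1.18), O9-C4 is 1.49 Å long (1.01).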